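Both reactions use the same partner, `[CH:9]#[N+:6][O-:2]`, and in both it adds across a carbon-oxygen double bond in the same way. The hydrogen member is drawn as `[CH:9]#[N+:6][O-:2].[CH2:4]=[O:8]>>[CH:9]1=[N:6][O:2][CH2:4][O:8]1`. C9-O8 forms at one end and O2-C4 at the other, O8-C4 drops to a single bond, C9-N6 drops from a triple to a double bond, and a ring of five atoms closes through C9, N6, O2, C4 and O8. The second molecule differs by one group: one of the two hydrogens on C4 of `[CH2:4]=[O:8]` is replaced by a methyl group in `C[CH:4]=[O:8]`. The changed group stands directly on C4, an atom that receives a new bond in this step. How high is the barrier with each group? Does the bond at C4 stand differently from C9-O8 at the transition state? What charge does C4 carry there, and where does the step end?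

Here the level is ωB97M-V/def2-TZVP//B3LYP-D3(BJ)/def2-SVP in the gas phase, energies are told in electronic energy and a barrier is measured from the separated molecules, save where something else is named. From the hydrogen member to the methyl member the barrier in electronic energy above the separated molecules at ωB97M-V/def2-TZVP//B3LYP-D3(BJ)/def2-SVP in the gas phase goes up by 1.7 kcal/mol, from 13.2 kcal/mol to 14.9 kcal/mol.

The transition states come next, each with a ring of five reacting atoms. The charges are IAO charges and the bond orders are of Wiberg's kind, in the IAO basis, at B3LYP-D3(BJ)/def2-SVP. In the calculation, the transition state is early in both members. The group stands on C4. The bond to ask about is O2-C4, set beside C9-O8. At the transition state of the hydrogen member, O2-C4 and C9-O8 are about equally far along, and at the transition state of the methyl member, C9-O8 and O2-C4 are about equally far along. The two members are about the same in the mean share of their change in bond order that the two forming bonds have made, the charge on C9, the charge on O8 and the synchronicity, all at the transition state.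

The charges at the two ends of O2-C4 are the next question. For the carbon end, the charge on C4 at the transition state of the hydrogen member, 0.09 e, is more negative than that at the transition state of the methyl member, 0.24 e. The oxygen end of that bond has a charge of -0.32 e on O2 at the transition state of the hydrogen member and a charge of -0.34 e on O2 at the transition state of the methyl member.

The step ends in the two rings `C1=NOCO1` and `C[C@H]1OC=NO1`. Between them, the reaction energy in electronic energy between the separate, relaxed molecules of the two sides at ωB97M-V/def2-TZVP//B3LYP-D3(BJ)/def2-SVP in the gas phase for the methyl member, -39.8 kcal/mol, is higher than that for the hydrogen member, -41.9 kcal/mol. For a second pair of barriers, the barrier in electronic energy above the separated molecules at B3LYP-D3(BJ)/def2-SVP in the gas phase for the hydrogen member, 11.7 kcal/mol, is lower than that for the methyl member, 13.1 kcal/mol.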